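Start with what sits around the reacting atoms. In `C/[CH:6]=[CH:5]/Cl` the double bond joins C5, which carries a chlorine, to C6, which carries a methyl group. In `[O:10]=[C:9]([O:8][OH:7])c1c(F)c(F)c(F)c(F)c1F` the end oxygen O7 carries the hydrogen H7 and is joined to O8. O8 is joined to the carbonyl carbon C9, whose carbonyl oxygen is O10, and C9 sits on a benzene ring with five fluorines.

The step as drawn is `C/[CH:6]=[CH:5]/Cl.Fc1c(F)c(F)c([C:9](=[O:10])[O:8][OH:7])c(F)c1F>>C[C@H:6]1[C@H:5](Cl)[O:7]1.Fc1c(F)c(F)c([C:9]([OH:10])=[O:8])c(F)c1F`. As drawn, from left to right, this step is an epoxidation of an alkene by a peracid (the Prilezhaev reaction).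

Reading across the arrow, three bonds form and two break. C6-O7 and C5-O7 form, and O7-O8 breaks, leaving O7 bridging the two alkene carbons. O7-H7 breaks and H7-O10 forms, with the hydrogen ending up on the old carbonyl oxygen. C6-C5 drops to a single bond, C9-O10 drops to a single bond, and O8-C9 rises to a double bond.

The saddle point and the minima on both sides were optimised at B3LYP-D3(BJ)/def2-SVP in the gas phase. Every other level here is a single point on those structures. A synthetic chemist wants two things from this. How high is the barrier, and how far does that number differ from level to level?

Unless the sentence names something else, read every energy as electronic energy at B3LYP-D3(BJ)/def2-SVP in the gas phase and every barrier as measured from the separated molecules. At the geometry's own level, the step has a 10.7 kcal/mol barrier at B3LYP-D3(BJ)/def2-SVP in the gas phase, in electronic energy, above the separated molecules. The first single point, with the same basis set, gives a 14.7 kcal/mol barrier at B3LYP/def2-SVP//B3LYP-D3(BJ)/def2-SVP in the gas phase, in electronic energy, above the separated molecules. The second single point, with the other basis set, gives an 11.8 kcal/mol barrier at B3LYP-D3(BJ)/def2-TZVP//B3LYP-D3(BJ)/def2-SVP in the gas phase, in electronic energy, above the separated molecules.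

Now the reaction energies. For the whole step, the geometry's own level gives a -51.4 kcal/mol reaction energy at B3LYP-D3(BJ)/def2-SVP in the gas phase, in electronic energy, between the separate, relaxed molecules of the two sides. The two single points give a -51.6 kcal/mol reaction energy at B3LYP/def2-SVP//B3LYP-D3(BJ)/def2-SVP in the gas phase, in electronic energy, between the separate, relaxed molecules of the two sides and a -48.7 kcal/mol reaction energy at B3LYP-D3(BJ)/def2-TZVP//B3LYP-D3(BJ)/def2-SVP in the gas phase, in electronic energy, between the separate, relaxed molecules of the two sides.

How far does each single point stand from the geometry's own level for the barrier? In electronic energy in the gas phase, the change from B3LYP-D3(BJ)/def2-SVP to B3LYP/def2-SVP//B3LYP-D3(BJ)/def2-SVP raises the barrier, counted from the separated molecules, by 4.0 kcal/mol. In electronic energy in the gas phase, the change from B3LYP-D3(BJ)/def2-SVP to B3LYP-D3(BJ)/def2-TZVP//B3LYP-D3(BJ)/def2-SVP raises the barrier, counted from the separated molecules, by 1.1 kcal/mol.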